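`[CH:4]#[N+:6][NH-:3].FC(F)(F)[C:8]#[N:1]>>FC(F)(F)[c:8]1[nH:3][n:6][cH:4][n:1]1`

`[CH:4]#[N+:6][NH-:3].COC[C:8]#[N:1]>>COC[c:8]1[nH:3][n:6][cH:4][n:1]1`

The pair shown is made of two reactions of a single class: from left to right as drawn, a 1,3-dipolar cycloaddition of a nitrile imine to a cyano group each time.

One group is changed between the two drawings: the trifluoromethyl member carries a trifluoromethyl group where the methoxymethyl member carries a methoxymethyl group. The left-hand side of each reaction holds two molecules: the nitrile imine `[CH:4]#[N+:6][NH-:3]` and a cyano compound, `[N:1]#[C:8]C(F)(F)F` in the trifluoromethyl member and `COC[C:8]#[N:1]` in the methoxymethyl member. The right-hand side holds one molecule with a five-membered ring of C8, N3, N6, C4 and N1: `FC(F)(F)[c:8]1[n:1][cH:4][n:6][nH:3]1` in the trifluoromethyl member and `COC[c:8]1[n:1][cH:4][n:6][nH:3]1` in the methoxymethyl member. Two bonds are new on the right, C4-N1 and N3-C8. The triple bonds C4-N6 and N1-C8 of the left-hand side are gone, and each of these atom pairs stays joined within the ring. The changed group sits directly on C8, an atom whose bonds change: on the cyano carbon at the left, and on the ring carbon between N3 and N1 at the right.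

Either member's reaction energy is a difference between the separate, relaxed molecules of the two sides: right-hand side less left-hand side; the reaction energies compared come from the single level B3LYP-D3(BJ)/def2-SVP, for the gas phase; a difference of 1.0 kcal/mol or less is too close to call; above that, the lower reaction energy is the more negative or less positive one; reactants and products keep the structures optimised at B3LYP-D3(BJ)/def2-SVP, where their harmonic frequencies are computed as well; each free energy is that of ideal gases at 1 atm and 298.15 K; where two molecules become one, the free motion of two is traded for vibration in one, and the entropy so lost puts the reaction energy in free energy above the electronic one. The trifluoromethyl member has a reaction energy of -90.4 kcal/mol in electronic energy, the methoxymethyl member one of -84.5 kcal/mol; the two differ by 5.9 kcal/mol, with the trifluoromethyl member the lower. In free energy the trifluoromethyl member shows a reaction energy of -72.4 kcal/mol, the methoxymethyl member one of -66.1 kcal/mol: the trifluoromethyl member is lower in reaction energy by 6.3 kcal/mol. The difference, the methoxymethyl member's reaction energy less the trifluoromethyl member's, is itself a reaction energy: that of a formal exchange, the methoxymethyl member's reaction run forwards and the trifluoromethyl member's run backwards. The step from electronic energy to free energy changes the reaction energy of the trifluoromethyl member by +18.0 kcal/mol and that of the methoxymethyl member by +18.4 kcal/mol; the difference reads +5.9 kcal/mol in electronic energy and +6.3 kcal/mol in free energy and so changes by 0.4 kcal/mol. In this class, where 30 pairs of 34 reactions are counted, the median shift of a reaction energy is 19.2 kcal/mol in size, the median change of a difference 0.4 kcal/mol; eight in ten differences change by 1.1 kcal/mol or less; of 20 pairs with a lower member in electronic energy, that member is still the lower in free energy in 19, the other one in none, and the call is too close in 1; that count includes this pair. If the pair is a new one of this class, the difference in electronic energy is kept as the estimate in free energy, with 1.1 kcal/mol either way covering eight cases out of ten; the lower member stays the lower in 19 of 20 pairs that can be ranked; single reaction energies are shifted at least twice as much, 19.2 kcal/mol against 0.4 kcal/mol in the median; the accuracy of the harmonic treatment is not what these counts test. Held against that rule, this pair's difference changes by 0.4 kcal/mol, within the rule's 1.1 kcal/mol; and the trifluoromethyl member keeps the lower reaction energy from electronic energy to free energy.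

How often such an estimate holds was counted on some computed cases of the class; for further cases it may hold less often.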